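At the reactant end of the path two species lie side by side in a complex: the tert-butoxide anion `CC(C)(C)[O-:3]`, whose formal negative charge is drawn on O3, and allyl fluoride `C=C[CH2:8][F:4]`, in which the methylene carbon C8 carries the fluorine F4 and is joined on its other side to a vinyl group. The products are the allyl tert-butyl ether `C=C[CH2:8][O:3]C(C)(C)C` and fluoride, `[F-:4]`. Reading the drawn structures against each other, two bonds are involved and both meet at C8. O3-C8 forms. C8-F4 breaks. The vinyl group and the tert-butyl group are drawn the same on both sides of the arrow, and the formal charge passes from O3 to F4.

What the drawings leave open can be put as four questions. Does the exchange at C8 run through one stage, or is there a stop on the way? Where along the path does the transition state lie? How far has each of the two bonds come at that place? And how high is the barrier?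

Two conventions are needed to follow the path. On the bonds, bond orders are Wiberg bond orders in the IAO basis. On the energies, unless something else is named, an energy here is an electronic energy at B3LYP-D3(BJ)/ma-def2-SVP (with p functions on hydrogen) in a conductor-like polarizable continuum model of acetonitrile, and a barrier is counted from the complex of the two partners; the geometries were optimised in that medium too.

As to the shape of the profile, the path has a single stage. The place to look at now is C8 itself, with the oxygen on one side and the fluorine on the other: at 24% of the stretch of the path in which the bonds change the electronic energy at B3LYP-D3(BJ)/ma-def2-SVP (with p functions on hydrogen) in a conductor-like polarizable continuum model of acetonitrile is 13.5 kcal/mol above the complex of the two partners, with O3-C8 at 2.29 Å (bond order 0.19), C8-F4 at 1.68 Å (0.56).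

The next matter is the location of the saddle point, and in the calculation the transition state lies at 36% of the stretch of the path in which the bonds change. Taking the two changing bonds as the measure, judged by how far the bond changes have come, the transition state is early. For the two bonds at that place the computed bond orders show that at the transition state, O3-C8 is less advanced than C8-F4.

The height of the saddle point is the remaining question on the ascent. The path's own value is a barrier of 14.9 kcal/mol in electronic energy above the complex of the two partners at B3LYP-D3(BJ)/ma-def2-SVP (with p functions on hydrogen) in a conductor-like polarizable continuum model of acetonitrile. A single-point energy on the same geometries yields a barrier of 18.9 kcal/mol in electronic energy above the complex of the two partners at ωB97M-V/def2-TZVP//B3LYP-D3(BJ)/ma-def2-SVP (with p functions on hydrogen) in a conductor-like polarizable continuum model of acetonitrile.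

Beyond the saddle point the thing to watch is again the pair of distances at C8, now close to the ether and the departing fluoride: at 95% of the stretch of the path in which the bonds change the electronic energy at B3LYP-D3(BJ)/ma-def2-SVP (with p functions on hydrogen) in a conductor-like polarizable continuum model of acetonitrile is 15.4 kcal/mol below the complex of the two partners, with O3-C8 at 1.54 Å (bond order 0.87), C8-F4 at 2.45 Å (0.03).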